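I begin with the drawing: `Fc1c(F)c(F)c([C@@H:2]2[CH:7]=[C:6](C(F)(F)F)[O:9]2)c(F)c1F>>Fc1c(F)c(F)c(/[CH:2]=[CH:7]/[C:6](C(F)(F)F)=[O:9])c(F)c1F`. C2 carries one hydrogen and a benzene ring bearing five fluorine atoms. C6 carries the trifluoromethyl group. C7 sits between them and carries one hydrogen. O9 links C6 to C2. The reactant holds a four-membered ring, and I count its members again: two carbons of the double bond, one carbon with the aryl group, one oxygen.

As drawn, from left to right, this step is a four-electron ring opening of a 2H-oxete.

Now the bookkeeping of bonds. One bond breaks: O9-C2. O9-C6 rises to a double bond. C7-C2 rises to a double bond. C6-C7 drops to a single bond. The aryl ring stays on C2, and the trifluoromethyl group stays on C6. I have four questions. How far has the breaking bond stretched at the transition state? How far have the other three bonds moved? Where does the charge go? How high is the climb, and where does the step end?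

I take them in turn. For the bookkeeping, charges are IAO charges and bond orders are Wiberg bond orders in the IAO basis, at B3LYP-D3(BJ)/def2-SVP. The calculation starts from an O9-C2 distance of 1.48 Å at the reactant end of the path and arrives at an O9-C2 distance of 1.96 Å at the transition state. How far is that in bond order? O9-C2 has made 47% of its change in bond order. And the other three bonds? The transition state carries a bond order of 1.32 for O9-C6, beside a bond order of 1.17 for C7-C2 and a bond order of 1.54 for C6-C7. Where on the path does that put it? This is a central transition state, and along the path the bonds change in one stage.

Now the two ends of the breaking bond. The reactant has O9 with a charge of -0.36 e at the reactant end of the path and C2 with a charge of 0.11 e. The saddle point then has O9 with a charge of -0.42 e at the transition state and C2 with a charge of 0.07 e.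

Now the height. Unless the sentence names something else, read every energy as electronic energy at ωB97M-V/def2-TZVP on geometries from B3LYP-D3(BJ)/def2-SVP in the gas phase and every barrier as measured from the minimum at the reactant end of the path. The climb comes out as a barrier of 21.5 kcal/mol at ωB97M-V/def2-TZVP//B3LYP-D3(BJ)/def2-SVP in the gas phase, in electronic energy, above the minimum at the reactant end of the path. What does a continuum of acetonitrile do to it? The barrier, counted from the minimum at the reactant end of the path, falls by 1.8 kcal/mol on the way from the gas phase into the SMD (solvation model based on density) continuum model of acetonitrile, at B3LYP-D3(BJ)/def2-SVP, in electronic energy. And the far end of the path? The step closes with a -27.7 kcal/mol reaction energy at ωB97M-V/def2-TZVP//B3LYP-D3(BJ)/def2-SVP in the gas phase, in electronic energy, between the minima at the two ends of the path.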